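The bonds to be made and broken are named by the atom labels of `CC(=O)[CH:8]=[N+:9]=[N-:1].N#C[C:3]#[C:5]C#N>>CC(=O)[C@H:8]1[N:9]=[N:1][C:5](C#N)=[C:3]1C#N`. The step drawn here, read from left to right, is a 1,3-dipolar cycloaddition of a diazo compound to an alkyne. C8-C3 forms and N1-C5 forms, and no bond breaks outright. C8-N9 drops to a single bond, and C3-C5 drops from a triple to a double bond. The diazo compound `CC(=O)[CH:8]=[N+:9]=[N-:1]` contains a chain of three atoms, C8, N9 and N1, with N9 between the other two. As drawn, C8 is doubly bonded to N9 and N9 is doubly bonded to N1, with a formal positive charge on N9 and a formal negative charge on N1. C8 is the carbon end of this chain. Besides N9, it bears one hydrogen and an acetyl group, whose carbonyl carbon is bonded directly to C8. N1 is the nitrogen end and bears no other group. The alkyne `N#C[C:3]#[C:5]C#N` has C3 and C5 joined by a triple bond. Each of these two carbons carries one cyano group and no hydrogen, and the molecule as drawn has no formal charges. The product `CC(=O)[C@H:8]1[N:9]=[N:1][C:5](C#N)=[C:3]1C#N` has a new five-membered ring of C8, N9, N1, C5 and C3, closed by the two new bonds. In this ring C8 is a stereocentre bearing its hydrogen and acetyl group, a carbon-carbon double bond joins the two cyano-bearing carbons, and a nitrogen-nitrogen double bond completes the ring. The product carries no formal charges. Gas phase, electronic energies, barriers from the separated molecules; the geometries come from B3LYP-D3(BJ)/def2-SVP. At B3LYP-D3(BJ)/def2-SVP this step's barrier is 11.9 kcal/mol, at ωB97M-V/def2-TZVP 14.1 kcal/mol: a move by +2.2 kcal/mol. In its class, 226 steps computed alike, the same change comes to +3.7 kcal/mol in the median and to between +2.8 kcal/mol and +6.4 kcal/mol in eight of ten: this step lies under the lower end of that span. A next step of this class computed alike: its barrier at B3LYP-D3(BJ)/def2-SVP plus the class's median, give or take 2.7 kcal/mol, is what to expect at ωB97M-V/def2-TZVP: it held in eight of ten or more of these steps. For this step the sum is 15.6 kcal/mol and the barrier at ωB97M-V/def2-TZVP 14.1 kcal/mol: 1.5 kcal/mol apart, within the allowance.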